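Here is the compound, read from the far end toward the amide. `N[C@@H]1CC[CH2:4][N:3]([C:6](=[O:2])[c:5]2ccc(-c3cn4c(-c5ccc6cnccc6c5)cnc4cn3)cc2)[CH2:1]1` An isoquinoline sits at the tail, attached through its all-carbon ring to a fused bicycle. That bicycle is a five-membered ring sharing a bond with a six-membered ring, with a nitrogen at the fusion, and the isoquinoline sits on its five-membered part. The six-membered part carries a benzene ring, and at the para position of that benzene lies C5, which holds the carbonyl carbon C6. C6 bears O2 and N3, and N3 is the ring nitrogen of a piperidine, flanked by C1 and C4. The ring carbon next to C1 carries a primary amino group, at a stereocentre drawn with a set configuration. The moving part is C6-N3.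

What happens here is a rotation about the bond from carbon to nitrogen in a tertiary amide. The atoms stay connected throughout, and start and end carry one drawing. Energies and coordinates were produced by OrbMol v2, a neural network potential.

The drawing leaves several things open. Which neighbour of N3 sits beside O2, and does that change? What happens to C6-N3 and to the geometry at N3 on the way over? Does the benzene ring stay still meanwhile? What does the crossing cost?

Begin with the piperidine carbons. C1 and C4 trade places: C1 is on the side of O2 at the start, C4 at the end. The torsion angle O2-C6-N3-C4 is about -175° at the start, 63° in the transition state and about 5° at the end. At the transition state the dihedral angle O2-C6-N3-C1 comes to -61°; it is about -10° at the start and about -160° at the end. At the saddle point C1 and C4 straddle the carbonyl plane and lean toward O2.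

Now the bond itself and its nitrogen. At the start C6-N3 is 1.36 Å, at the saddle point 1.43 Å, at the end 1.36 Å. At the start the total of the bond angles around N3 is 358°, at the saddle point about 335°, at the end 358°.

Then the carbonyl and its aromatic neighbour. C6-O2 is 1.22 Å at the start, 1.21 Å in the transition state and 1.22 Å at the end. C6-C5 reads 1.49 Å at the transition state, against 1.50 Å at the start and 1.50 Å at the end. A turn about C6-C5 comes with the motion.

The potential imitates ωB97M-V/def2-TZVPD. Now the energies.

Gas-phase electronic energy is meant, counted from the starting minimum, if nothing else is said. Going over takes a climb of 12.8 kcal/mol in electronic energy to the saddle point, alongside a free energy barrier of 13.1 kcal/mol at 298 K (Grimme's treatment of low modes). One initial conformer underlies the barrier. The end minus the start is 0.7 kcal/mol in electronic energy, too little to call one the lower. In free energy at 298 K, end minus start is 1.1 kcal/mol. Only one of the two ways over the top was calculated.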